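Question: for the cycloaddition `CC(=O)[C:4]#[N+:7][O-:8].CC(C)(C)[C:2]#[CH:3]>>CC(=O)[c:4]1[n:7][o:8][cH:3][c:2]1C(C)(C)C`, how high is the barrier, and how does the number depend on the level at which the energy is evaluated?

Answer. Start with the groups on the reacting atoms. In `CC(=O)[C:4]#[N+:7][O-:8]` the carbon C4 carries an acetyl group and is drawn with a triple bond to N7, which bears a formal positive charge; N7 is bonded to O8, which bears the formal negative charge. In `CC(C)(C)[C:2]#[CH:3]` the alkyne carbon C2 carries a tert-butyl group, and its neighbour C3 carries only a hydrogen. The product `CC(=O)[c:4]1[n:7][o:8][cH:3][c:2]1C(C)(C)C` is a ring in which C4, N7, O8, C3 and C2 are linked in that sequence, with the acetyl group still on C4 and the tert-butyl group on the adjacent C2.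

From these drawings the bond changes can be listed. C4-C2 forms, joining the two substituted carbons. O8-C3 forms, joining the oxygen end to the unsubstituted alkyne carbon. The drawn triple bonds of both partners are gone in the product, where all five atoms are ring members. At the saddle point the reacting atoms form a ring of five atoms.

Two things are open. How high does this saddle point lie above the two molecules? And what does each level of theory give for the barrier and for the reaction energy, when the structures themselves stay as they were optimised?

A convention is needed before any energy is quoted: barriers are counted from the separated molecules; unless something else is named they are given in electronic energy, in the gas phase, at B3LYP-D3(BJ)/def2-SVP. At the geometry's own level, the calculation finds a 9.8 kcal/mol barrier in electronic energy above the separated molecules at B3LYP-D3(BJ)/def2-SVP in the gas phase. The ring closure comes with a reaction energy of -83.2 kcal/mol in electronic energy between the separate, relaxed molecules of the two sides at B3LYP-D3(BJ)/def2-SVP in the gas phase.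

Every other level is a single point on these same optimised structures. Taking the levels by name, one after another, the next one yields a 13.5 kcal/mol barrier in electronic energy above the separated molecules at M06-2X/6-31G(d)//B3LYP-D3(BJ)/def2-SVP in the gas phase. Against the starting value, in electronic energy in the gas phase, the change from B3LYP-D3(BJ)/def2-SVP to M06-2X/6-31G(d)//B3LYP-D3(BJ)/def2-SVP raises the barrier, counted from the separated molecules, by 3.7 kcal/mol. For the product side it gives a reaction energy of -91.5 kcal/mol in electronic energy between the separate, relaxed molecules of the two sides at M06-2X/6-31G(d)//B3LYP-D3(BJ)/def2-SVP in the gas phase.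

Next in the sequence comes a 16.5 kcal/mol barrier in electronic energy above the separated molecules at M06-2X/6-311+G(d,p)//B3LYP-D3(BJ)/def2-SVP in the gas phase. Here, in electronic energy in the gas phase, the change from B3LYP-D3(BJ)/def2-SVP to M06-2X/6-311+G(d,p)//B3LYP-D3(BJ)/def2-SVP raises the barrier, counted from the separated molecules, by 6.7 kcal/mol. The accompanying value for the whole step is a reaction energy of -83.6 kcal/mol in electronic energy between the separate, relaxed molecules of the two sides at M06-2X/6-311+G(d,p)//B3LYP-D3(BJ)/def2-SVP in the gas phase.

The remaining level has a 16.1 kcal/mol barrier in electronic energy above the separated molecules at ωB97X-D/6-311+G(d,p)//B3LYP-D3(BJ)/def2-SVP in the gas phase. Its single points on the two sides amount to a reaction energy of -83.4 kcal/mol in electronic energy between the separate, relaxed molecules of the two sides at ωB97X-D/6-311+G(d,p)//B3LYP-D3(BJ)/def2-SVP in the gas phase. As for the difference from the geometry's own level, in electronic energy in the gas phase, the change from B3LYP-D3(BJ)/def2-SVP to ωB97X-D/6-311+G(d,p)//B3LYP-D3(BJ)/def2-SVP raises the barrier, counted from the separated molecules, by 6.3 kcal/mol.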